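Bonds to make, read off `Fc1c(F)c(F)c([N:6]=[N+:3]=[N-:1])c(F)c1F.C[C:5](C)=[CH:7]OC(F)(F)F>>C[C:5]1(C)[N:6](c2c(F)c(F)c(F)c(F)c2F)[N:3]=[N:1][C@H:7]1OC(F)(F)F`: N6-C5 and N1-C7, the two that form. No bond breaks outright as drawn. N6-N3 drops to a single bond, and C5-C7 drops to a single bond.

As drawn, from left to right, this step is a 1,3-dipolar cycloaddition of an azide to an alkene.

N6 carries the pentafluorophenyl ring, N1 is the terminal nitrogen, and N3 sits between them. C5 carries two methyl groups, and C7 carries a hydrogen and the trifluoromethoxy group. N6 bonds to C5 and N1 bonds to C7, so a five-membered ring closes in the product: C5, N6, N3, N1, C7.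

At the saddle point the reacting atoms form a ring of five atoms. That saddle point and the minima on both sides were optimised at B3LYP-D3(BJ)/def2-SVP in the gas phase, and every other level here is a single point on those geometries.

How high is the barrier for this saddle point? How much does the number differ on those same structures from level to level, and does each level shift it the same way?

For the energies, the level is B3LYP-D3(BJ)/def2-SVP in the gas phase, the energies are given in electronic energy and a barrier is counted from the separated molecules, unless something else is named.

Shifts come ahead of barriers. Keeping the functional's name and swapping the basis set, in electronic energy in the gas phase, the change from B3LYP-D3(BJ)/def2-SVP to B3LYP-D3(BJ)/6-31G(d)//B3LYP-D3(BJ)/def2-SVP lowers the barrier, counted from the separated molecules, by 1.8 kcal/mol. Taking another functional, in electronic energy in the gas phase, the change from B3LYP-D3(BJ)/def2-SVP to PBE0-D3(BJ)/def2-TZVP//B3LYP-D3(BJ)/def2-SVP raises the barrier, counted from the separated molecules, by 4.6 kcal/mol. With a further functional, in electronic energy in the gas phase, the change from B3LYP-D3(BJ)/def2-SVP to ωB97M-V/def2-TZVP//B3LYP-D3(BJ)/def2-SVP raises the barrier, counted from the separated molecules, by 6.6 kcal/mol.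

Two levels remain, sharing one functional and differing in basis set. For the first of them, in electronic energy in the gas phase, the change from B3LYP-D3(BJ)/def2-SVP to ωB97X-D/def2-SVP//B3LYP-D3(BJ)/def2-SVP raises the barrier, counted from the separated molecules, by 4.7 kcal/mol. For the second, in electronic energy in the gas phase, the change from B3LYP-D3(BJ)/def2-SVP to ωB97X-D/def2-TZVP//B3LYP-D3(BJ)/def2-SVP raises the barrier, counted from the separated molecules, by 9.5 kcal/mol.

Now the barriers themselves, in that same order of levels. Level after level on the same structures (the saddle point and the minima on both sides, from B3LYP-D3(BJ)/def2-SVP), the barrier in electronic energy above the separated molecules in the gas phase reads 13.1 kcal/mol at B3LYP-D3(BJ)/def2-SVP, 11.3 kcal/mol at B3LYP-D3(BJ)/6-31G(d), 17.7 kcal/mol at PBE0-D3(BJ)/def2-TZVP, 19.7 kcal/mol at ωB97M-V/def2-TZVP, 17.8 kcal/mol at ωB97X-D/def2-SVP and 22.6 kcal/mol at ωB97X-D/def2-TZVP.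

What about the two ends of the path, the separated reactants and the separated product? The calculation starts with a -26.9 kcal/mol reaction energy between the separate, relaxed molecules of the two sides, in electronic energy at B3LYP-D3(BJ)/def2-SVP in the gas phase. The basis-set swap comes with a -29.0 kcal/mol reaction energy between the separate, relaxed molecules of the two sides, in electronic energy at B3LYP-D3(BJ)/6-31G(d)//B3LYP-D3(BJ)/def2-SVP in the gas phase. The next entry is a -27.3 kcal/mol reaction energy between the separate, relaxed molecules of the two sides, in electronic energy at PBE0-D3(BJ)/def2-TZVP//B3LYP-D3(BJ)/def2-SVP in the gas phase. After that stands a -30.9 kcal/mol reaction energy between the separate, relaxed molecules of the two sides, in electronic energy at ωB97M-V/def2-TZVP//B3LYP-D3(BJ)/def2-SVP in the gas phase. The pair sharing one functional opens with a -34.5 kcal/mol reaction energy between the separate, relaxed molecules of the two sides, in electronic energy at ωB97X-D/def2-SVP//B3LYP-D3(BJ)/def2-SVP in the gas phase. Closing the series is a -26.8 kcal/mol reaction energy between the separate, relaxed molecules of the two sides, in electronic energy at ωB97X-D/def2-TZVP//B3LYP-D3(BJ)/def2-SVP in the gas phase.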